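`C1CC1[C:2]#[N+:7][O-:4].C1CC[C:3](=[S:9])CC1`

The ring in which the bonds change holds five atoms, C2, N7, O4, C3 and S9, and it closes in the reaction `C1CC1[C:2]#[N+:7][O-:4].C1CC[C:3](=[S:9])CC1>>C1CC[C:3]2(CC1)[O:4][N:7]=[C:2](C1CC1)[S:9]2`. The step drawn here, read from left to right, is a 1,3-dipolar cycloaddition of a nitrile oxide to a thiocarbonyl group. Partner A is `[O-:4][N+:7]#[C:2]C1CC1`, which bears C2, O4 and N7, and partner B is `[S:9]=[C:3]1CCCCC1`, which bears C3 and S9.

What do the drawn structures show around these atoms? Partner A carries a three-membered carbon ring on its carbon end, and in partner B the thiocarbonyl carbon belongs to a six-membered carbon ring. Partner A is drawn with a formal positive charge on N7 and a formal negative charge on O4. Between the partners, two bonds form, C2-S9 and O4-C3. Within the partners, C2-N7 drops to a double bond and S9-C3 drops to a single bond.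

Do these changes need an intermediate on the way? The path runs in one stage.

How long are the new contacts at the saddle point? The optimised structure has 2.51 Å for C2-S9 and 2.23 Å for O4-C3 at the transition state, and it shows a single imaginary frequency of 309i cm-1. The finished ring has C2-S9 at 1.78 Å at the product end of the path and O4-C3 at 1.43 Å.

How far has each bond come, and is one of the new bonds further on? By bond order is meant the Wiberg bond order in the IAO basis, by charge the IAO charge, at B3LYP-D3(BJ)/def2-SVP. The calculation finds C2-S9 with a bond order of 0.25 at the transition state and O4-C3 with a bond order of 0.24. At the transition state, O4-C3 and C2-S9 are about equally far along. The bonds within the partners stand at C2-N7 with a bond order of 2.17 at the transition state, S9-C3 with a bond order of 1.55 and O4-N7 with a bond order of 1.36.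

Where between reactants and product does this structure lie? On average the two forming bonds stand at 25% of their change in bond order, and the saddle point is early.

Which partner gives electrons? In the calculation, partner A has given up 0.06 e of charge at the transition state, and partner B has taken up 0.06 e of charge at the transition state. The frontier orbitals of the two molecules offer two possible pairings, and the gap from the HOMO of partner A to the LUMO of partner B at B3LYP-D3(BJ)/def2-SVP, 4.7 eV, is smaller than the gap from the HOMO of partner B to the LUMO of partner A at B3LYP-D3(BJ)/def2-SVP, 6.1 eV.

What does it cost to bend each partner into shape? Unless something else is named, barriers are counted from the separated molecules and given in electronic energy with zero-point energy, in the gas phase, at B3LYP-D3(BJ)/def2-TZVP//B3LYP-D3(BJ)/def2-SVP. The electronic distortion energy of partner B at B3LYP-D3(BJ)/def2-SVP in the gas phase, 3.9 kcal/mol, is smaller than that of partner A, 13.1 kcal/mol. The contact between the bent molecules brings an electronic interaction energy of -19.0 kcal/mol between the two distorted partners at the transition state at B3LYP-D3(BJ)/def2-SVP in the gas phase.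

How high is the climb, then, and where does the step end? The path to the saddle point has a 2.5 kcal/mol barrier in electronic energy with zero-point energy above the separated molecules at B3LYP-D3(BJ)/def2-TZVP//B3LYP-D3(BJ)/def2-SVP in the gas phase. Its far end lies at a reaction energy of -36.6 kcal/mol in electronic energy with zero-point energy between the separate, relaxed molecules of the two sides at B3LYP-D3(BJ)/def2-TZVP//B3LYP-D3(BJ)/def2-SVP in the gas phase. For steps of this kind the more reliable ωB97M-V/def2-TZVP puts the reaction energy about 10 kcal/mol lower than B3LYP-D3(BJ)/def2-TZVP does, which would make it about -47 kcal/mol with zero-point energy for this step.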